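Two new bonds are demanded by `C[C:3]#[N+:5][N-:9]c1ccc(C#N)cc1.[CH2:8]=[O:6]>>C[C:3]1=[N:5][N:9](c2ccc(C#N)cc2)[CH2:8][O:6]1`: C3-O6 and N9-C8. Neither exists on the left: C3 and N9 stand in `C[C:3]#[N+:5][N-:9]c1ccc(C#N)cc1`, with N5 between them, while O6 and C8 stand in `[CH2:8]=[O:6]`. No drawn bond has to vanish outright. C3-N5 is drawn triple on the left and double on the right, and O6-C8 drops to a single bond.

Check the bookkeeping atom by atom. C3 keeps its methyl group and ends bonded to N5 and O6. N9 keeps its benzene ring with the cyano group and ends bonded to N5 and C8. N5 carries the formal plus charge on the left and N9 the formal minus charge; on the right neither charge remains. The molecule on the right, `CC1=NN(c2ccc(C#N)cc2)CO1`, holds a new ring of five atoms.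

The step drawn here, read from left to right, is a 1,3-dipolar cycloaddition of a nitrile imine to a carbonyl group.

A drawing vouches for what is joined to what, and stops there. Distances and energies have to come from the calculation. One convention covers all of them: unless something else is named, an energy here is an electronic energy at B3LYP-D3(BJ)/def2-SVP in the gas phase and a barrier is counted from the complex of the two partners. For the bonds, the bond orders are of Wiberg's kind, in the IAO basis and the charges are IAO charges.

Take C3 and O6, then N9 and C8: how far apart are they on the climb, and what does that point cost? The point at 25% of the stretch of the path in which the bonds change has an electronic energy at B3LYP-D3(BJ)/def2-SVP in the gas phase of 4.8 kcal/mol above the complex of the two partners, with 2.30 Å for C3-O6 (bond order 0.11), 2.27 Å for N9-C8 (0.21).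

Where does the transition state lie? The transition state lies at 38% of the stretch of the path in which the bonds change.

How high must the complex climb to reach it? The calculation gives a barrier that comes to 5.6 kcal/mol in electronic energy above the complex of the two partners at B3LYP-D3(BJ)/def2-SVP in the gas phase. Beside it stands a barrier that comes to 6.1 kcal/mol in electronic energy above the complex of the two partners at ωB97M-V/def2-TZVP//B3LYP-D3(BJ)/def2-SVP in the gas phase.

Is this transition state early or late? At the transition state the two forming bonds stand, on average, at 23% of their change in bond order; under 40% counts as early and over 60% as late, so it is early; the per cent of the stretch measures something else, the place on the way. Along the path the bonds change in one stage.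

Look again at C3-O6 and N9-C8 beyond the transition state: what do they measure, and where does the energy stand? The point at 77% of the stretch of the path in which the bonds change has an electronic energy at B3LYP-D3(BJ)/def2-SVP in the gas phase of 16.0 kcal/mol below the complex of the two partners, with 1.63 Å for C3-O6 (bond order 0.77), 1.82 Å for N9-C8 (0.74). From the point at 77% of that stretch the energy has 33.5 kcal/mol yet to fall to the minimum at the product end of the path. Over the step the calculation finds a reaction energy that comes to -49.5 kcal/mol in electronic energy between the minima at the two ends of the path at B3LYP-D3(BJ)/def2-SVP in the gas phase.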